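Which bonds have to be made and broken in `CC(=O)[C@@:2]12[CH:8]=[CH:4][C@@H:9]([CH2:6][CH2:11]1)[C:1](C#N)=[C:3]2C#N>>CC(=O)[c:2]1[cH:8][cH:4][cH:9][c:1](C#N)[c:3]1C#N.[CH2:6]=[CH2:11]`?

As drawn, from left to right, this step is a retro-Diels-Alder loss of an alkene from a bicyclooctadiene to an arene.

C2-C11 and C9-C6 break. No pair of atoms that stand apart in the reactant is joined in the products.

What is the molecule on the left? It is `CC(=O)[C@@:2]12[CH:8]=[CH:4][C@@H:9]([CH2:6][CH2:11]1)[C:1](C#N)=[C:3]2C#N`, a single bicyclic compound with C2 and C9 as its bridgeheads. Three bridges of two carbons each span them: C8 and C4, joined by a double bond; C3 and C1, also joined by a double bond; and C11 and C6, joined by a single bond.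

What stands on the right? There are two molecules. One is ethene, `[CH2:6]=[CH2:11]`, made up of C6 and C11. The other is `CC(=O)c1cccc(C#N)c1C#N`, a benzene ring with an acetyl group and two cyano groups on three neighbouring ring carbons.

Which bonds change their drawing without breaking? C6-C11 rises to a double bond. C2-C8, C2-C3, C4-C9 and C9-C1, all single on the left, gain double-bond character. C8-C4 and C1-C3, double on the left, are ring bonds of the arene on the right.

What sits at the reacting atoms? C2 carries the acetyl group and C9 a hydrogen, and each breaking bond ends at one of these two bridgeheads. C6 and C11 are methylene ends. C1 and C3 each carry a cyano group. Both bridgeheads are stereocentres as drawn, and the arene has none.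

A single level serves throughout, B3LYP-D3(BJ)/def2-SVP in the gas phase, for geometries and harmonic frequencies too; a reaction energy here is the product side's energy less the reactant side's, taken between the separate, relaxed molecules of the two sides; the class is one in which one molecule becomes two; free energies are for ideal gases at 298.15 K, each species at 1 atm.

In electronic energy the reaction energy is 1.1 kcal/mol, in free energy -15.3 kcal/mol: this step's correction comes to -16.4 kcal/mol.

The entropy term alone comes to -13.7 kcal/mol: two molecules move and turn freely where one did, and what was vibration is now free motion; zero-point energy and thermal enthalpy make up the other -2.7 kcal/mol of the correction.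

Over 8,144 computed steps of every class in which one molecule becomes two (up to 24 non-hydrogen atoms), around a median of -15.1 kcal/mol, four in five of the corrections lie from -17.1 kcal/mol to -13.3 kcal/mol; so a step of no known class is estimated by its electronic reaction energy less 15.1 kcal/mol, with 2.0 kcal/mol as the margin. That margin comes from the steps counted, most of which lose a small molecule, and does not hold for every class: many steps that split a molecule take off about 18 kcal/mol.

In this one class 149 steps are counted: median correction -16.5 kcal/mol, four fifths of them between -17.0 kcal/mol and -15.8 kcal/mol; this step's own correction lies inside that range.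

For a further step of the class: take 16.5 kcal/mol off its electronic reaction energy to obtain the one in free energy; margin 0.7 kcal/mol (how far that range reaches from its median); neither margin says how accurate a reaction energy is at this level: each measures the spread of the correction.

For this step the count of molecules alone leads to -14.0 kcal/mol, the calculation to -15.3 kcal/mol: a gap of 1.3 kcal/mol, inside the count's margin of 2.0 kcal/mol.

By the class's median, 1.1 kcal/mol less 16.5 kcal/mol, the estimate for this step is -15.4 kcal/mol: a gap of 0.1 kcal/mol to the computed -15.3 kcal/mol, inside the class's margin of 0.7 kcal/mol; the nearer estimate is the class's.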